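`C[Si:3](C)(C)[C@@H:9]1[CH:7]=[CH:1][CH:2]=[C:8]1c1ccco1`

Both reactions start from a five-membered carbon ring with two double bonds and a trimethylsilyl group on its one saturated ring carbon. In both, that group shifts from C9 to the neighbouring ring carbon C8. Si3-C9 breaks and Si3-C8 forms in the same step. The ring's double bonds shift with it: C9-C7 rises to a double bond, C2-C1 rises to a double bond, C8-C2 drops to a single bond and C1-C7 drops to a single bond.

One thing differs, the group on C8. In the 2-furyl member, `C[Si:3](C)(C)[C@@H:9]1[CH:7]=[CH:1][CH:2]=[C:8]1c1ccco1`, a 2-furyl ring sits there; in the nitro member, `C[Si:3](C)(C)[C@H:9]1[CH:7]=[CH:1][CH:2]=[C:8]1[N+](=O)[O-]`, a nitro group. C8 is itself a reacting atom: the varied group stands directly on the carbon that gains the bond to Si3. What does this exchange do to the barrier? What happens at C8 on the way over? Where does each step end?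

Energies are given in electronic energy at ωB97M-V/def2-TZVP//B3LYP-D3(BJ)/def2-SVP in the gas phase, unless something else is named, and a barrier is counted from the reactant at its lowest located minimum. In the calculation, from the 2-furyl member to the nitro member the barrier in electronic energy above the reactant at its lowest located minimum at ωB97M-V/def2-TZVP//B3LYP-D3(BJ)/def2-SVP in the gas phase goes down by 1.2 kcal/mol, from 15.4 kcal/mol to 14.2 kcal/mol.

Now the two transition states. The bond orders are of Wiberg's kind, in the IAO basis and the charges are IAO charges, at B3LYP-D3(BJ)/def2-SVP. How far has Si3-C8, the bond at the varied carbon, come in each member, and how far has Si3-C9 gone? What charge do Si3 and C9 carry, and how evenly do the bonds change? On these points, the two members are about the same in the mean share of their change in bond order that the two forming and breaking bonds have made, the charge on Si3, the charge on C9 and the synchronicity, all at the transition state. Along the path, the transition state is central in both members.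

Now C8 itself, the carbon that bears the varied group. The charge on C8 at the transition state of the nitro member, -0.06 e, is more positive than that at the transition state of the 2-furyl member, -0.11 e.

Then the end of the step. In both products C8 carries the silyl group and the varied group, and C9-C7 and C2-C1 are the ring's double bonds. For the two sides of each reaction, the reaction energy in electronic energy between the separate, relaxed molecules of the two sides at ωB97M-V/def2-TZVP//B3LYP-D3(BJ)/def2-SVP in the gas phase for the 2-furyl member, 5.3 kcal/mol, is higher than that for the nitro member, 3.2 kcal/mol.

The optimised geometries come with barriers of their own: the barrier in electronic energy above the reactant at its lowest located minimum at B3LYP-D3(BJ)/def2-SVP in the gas phase for the nitro member, 15.8 kcal/mol, is lower than that for the 2-furyl member, 17.4 kcal/mol.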